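Notes to self: this one is a single molecule closing on itself. The bonds to make and break carry their atom labels here: `COC[C:3]([N-:6][N+:9]#[C:5]C)=[O:8]>>COC[c:3]1[n:6][n:9][c:5](C)[o:8]1`. The step drawn here, read from left to right, is a ring closure of an N-acyl nitrile imine to a 1,3,4-oxadiazole.

C5-O8 is the bond to make, and it is the only bond drawn as new. No bond is drawn as broken outright: the three other changes are changes of bond order.

Start with the reactant and read along its chain. C5 carries a methyl group and is triple-bonded to N9. N9 bears the formal positive charge and is single-bonded to N6. N6 bears the formal negative charge and is single-bonded to C3. C3 is a carbonyl carbon: it is double-bonded to O8 and carries the methoxymethyl group. The molecule as a whole is neutral, with its two formal charges on neighbouring nitrogens. O8 and C5 are the two ends of a chain of five atoms, O8, C3, N6, N9, C5, so joining them closes a ring.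

Now the order changes. C3-O8 drops to a single bond. N6-C3 rises to a double bond. C5-N9 drops from a triple bond to a double bond. N6 and N9 stay joined to each other.

What is new in the product is a ring of five atoms, with O8 as its one oxygen, bonded to both C3 and C5, next to a pair of neighbouring ring nitrogens. It carries no formal charges. C3 still bears the methoxymethyl group and C5 the methyl group, both outside the ring.

Both barriers count from the reactant at its lowest located minimum, at B3LYP-D3(BJ)/def2-SVP in the gas phase, with geometries and harmonic frequencies of that level; in this class one molecule passes through the saddle point. Zero-point energy is what a molecule's vibrations keep at absolute zero; a barrier takes in its change from starting point to saddle point. This reaction's barrier: 7.1 kcal/mol in electronic energy, 6.6 kcal/mol with zero-point energy; the correction is -0.5 kcal/mol. 97 reactions of the class are counted: their median correction is -0.4 kcal/mol, and four of five run from -0.5 kcal/mol to -0.3 kcal/mol. For a further reaction of the class: its electronic barrier less 0.4 kcal/mol, margin 0.1 kcal/mol: enough in at least four of five counted reactions. What the median correction gives here, 6.7 kcal/mol, misses the computed 6.6 kcal/mol by 0.1 kcal/mol: inside the margin.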